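At first sight of `CCO[C@]1(C)C[C@@H:9]2[CH:3]=[CH:4][C@H:7]1[N:1]=[N:5]2>>CCO[C@]1(C)C[CH:9]=[CH:3][CH:4]=[CH:7]1.[N:5]#[N:1]` the forecaster pictured a single cyclic shift of electrons, with both carbon-nitrogen bonds lengthening at once. The step drawn here, read from left to right, is a retro-Diels-Alder loss of dinitrogen from the bicyclic adduct of an azine and an alkene.

Read the left-hand structure with me. You have a six-membered carbon ring, and a bridge of two doubly bonded nitrogens spans it. That bridge is anchored at C9 and at C7. C9-N5 and N1-C7 break, so the two nitrogens can leave as dinitrogen. Inside the ring, C4-C3 drops to a single bond, while C9-C3 and C7-C4 each rise to a double bond. What do you hold at the end? A ring with a conjugated diene, and a free molecule of dinitrogen. Now look at the neighbours of the two anchor atoms. C7 stands next to a quaternary carbon that carries an ethoxy group and a methyl group. C9 stands next to a plain methylene.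

Where on the path would you place the transition state? The forecaster reasoned that the step would have a very large driving force, with a nitrogen-nitrogen triple bond forming and a conjugated diene appearing. It expected the transition state to come early for that reason, before the bonds had stretched very far.

And the distances? The forecaster expected each carbon-nitrogen bond at the saddle point to be clearly stretched yet short of separation. It also reasoned that the oxygen-bearing carbon should help any positive or radical character growing at C7 (probably a mistake, since an oxygen beyond a saturated carbon inductively disfavours positive charge and does little for a radical). It expected N1-C7 to be slightly more stretched than C9-N5 on that account. The forecaster thought the coupling of the two bond-breakings would keep this difference slight.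

How high would the climb be? The forecaster argued that the step should pass easily, because it would run strongly downhill with the double bond already in place to form the diene. It also guessed that the ethoxy-bearing carbon would lower the barrier a little relative to the parent system.

Now let us turn to the calculation. Here the level is ωB97M-V/def2-TZVP//B3LYP-D3(BJ)/def2-SVP in the gas phase, energies are told in electronic energy and a barrier is measured from the reactant at its lowest located minimum, save where something else is named. How much does the whole step release? The calculation arrives at a reaction energy that comes to -39.3 kcal/mol in electronic energy between the separate, relaxed molecules of the two sides at ωB97M-V/def2-TZVP//B3LYP-D3(BJ)/def2-SVP in the gas phase. And the pass on the way there? Keeping the structures of the saddle point and of the minima on both sides as B3LYP-D3(BJ)/def2-SVP gave them, the barrier in electronic energy above the reactant at its lowest located minimum in the gas phase is 7.2 kcal/mol at B3LYP-D3(BJ)/def2-SVP, 6.6 kcal/mol at B3LYP/6-31G(d), 9.5 kcal/mol at M06-2X/6-311+G(d,p), 9.7 kcal/mol at M06-2X/6-31G(d) and 10.6 kcal/mol at ωB97M-V/def2-TZVP. The blind forecast of 22.0 kcal/mol for the barrier in electronic energy above the reactant at its lowest located minimum at ωB97M-V/def2-TZVP//B3LYP-D3(BJ)/def2-SVP in the gas phase was 11.4 kcal/mol too high.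

Next, take the two bonds that break, one at a time. You start from a C9-N5 distance of 1.53 Å at the reactant end of the path. The optimised saddle point has a C9-N5 distance of 1.81 Å at the transition state. The forecast of 2.05 Å for C9-N5 was 0.24 Å too long. Cross the bridge to its other anchor, and you start from an N1-C7 distance of 1.53 Å at the reactant end of the path. The same saddle point has an N1-C7 distance of 1.81 Å at the transition state. The forecast of 2.12 Å for N1-C7 was 0.31 Å too long.

Distances are one view of a bond, and bonding is another. By bond order is meant the Wiberg bond order in the IAO basis, by charge the IAO charge, at B3LYP-D3(BJ)/def2-SVP. At the saddle point the breaking pair has a C9-N5 bond order of 0.60 at the transition state and an N1-C7 bond order of 0.60. Around the ring you meet a C9-C3 bond order of 1.24, a C7-C4 bond order of 1.24 and a C4-C3 bond order of 1.59. Between the two nitrogens stands an N5-N1 bond order of 2.31.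

Does the path pause anywhere on its way? The path has a single stage. Along the path C9-N5 and N1-C7 change together. Where, then, does the saddle point lie between the two ends? C9-N5 has made 34% of its change in bond order at the transition state, and N1-C7 has made 35% of its change in bond order. On average the two breaking bonds stand at 34% of their change in bond order. The blind forecast that the transition state would be early holds: the saddle point is early.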